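In `O=[S:5]1(=O)[CH2:3][CH:6]=[CH:9][CH:7]=[C:10](c2ccccn2)[CH2:1]1>>O=[S:5]=O.c1ccc([C:10](/[CH:7]=[CH:9]\[CH:6]=[CH2:3])=[CH2:1])nc1`, the bonds that have to be broken are C3-S5 and C1-S5, and the drawing makes no bond between atoms that were not already joined. The step drawn here, read from left to right, is a cheletropic loss of sulfur dioxide from a 2,7-dihydrothiepine 1,1-dioxide to a hexa-1,3,5-triene whose middle double bond is cis along the chain. The reactant, `O=[S:5]1(=O)[CH2:3][CH:6]=[CH:9][CH:7]=[C:10](c2ccccn2)[CH2:1]1`, is a seven-membered ring made up of S5, C3, C6, C9, C7, C10 and C1. S5 is a sulfone sulfur: it carries two oxygens, each drawn with a double bond, and its two remaining bonds run to the ring carbons C3 and C1. Both of these carbons are methylene groups with two hydrogens each. The other neighbour of C3 is C6, and the other neighbour of C1 is C10. Between them the ring holds two carbon-carbon double bonds, C6-C9 and C7-C10, linked through the single bond C9-C7. C6, C9 and C7 each bear one hydrogen. C10 bears no hydrogen; its substituent is a pyridine ring, joined through the carbon next to the ring nitrogen. In the products, S5 and its two oxygens stand apart as `O=S=O`, and the seven carbon-and-sulfur ring has given way to the open chain `[CH2:3]=[CH:6]/[CH:9]=[CH:7]\[C:10](=[CH2:1])c1ccccn1`. C3-C6 rises to a double bond. C9-C7 rises to a double bond. C10-C1 rises to a double bond. C6-C9 drops to a single bond, and C7-C10 drops to a single bond. C3 and C1 are now methylene ends of the chain, each with one carbon neighbour. On geometries from B3LYP-D3(BJ)/def2-SVP throughout: electronic energies in the gas phase, with barriers from the reactant at its lowest located minimum. This step's barrier reads 20.0 kcal/mol at B3LYP-D3(BJ)/def2-SVP and 36.9 kcal/mol at ωB97M-V/def2-TZVP, a move by +16.9 kcal/mol. Its class, 109 steps computed alike, has a median of +16.9 kcal/mol for that change, with eight of ten from +16.1 kcal/mol to +17.3 kcal/mol: this step lies inside that span. Take the barrier at B3LYP-D3(BJ)/def2-SVP of a next step computed alike and add the median of its class; the barrier at ωB97M-V/def2-TZVP should lie within 0.8 kcal/mol of that: it held in eight of ten or more of these steps. This step's own barriers, 20.0 kcal/mol at B3LYP-D3(BJ)/def2-SVP and 36.9 kcal/mol at ωB97M-V/def2-TZVP, differ by 16.9 kcal/mol; the class's median added gives a sum of 36.9 kcal/mol, 0.0 kcal/mol away: within the allowance. The 109 steps counted include this step.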